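Groups at the reacting atoms, read straight off the drawing: `O=C(C(F)(F)F)/[CH:2]=[CH:7]/[CH:5]=[CH:6]/CCC[CH:4]=[CH2:9]>>O=C(C(F)(F)F)[C@@H:2]1[CH2:9][C@H:4]2CCC[C@@H:6]2[CH:5]=[CH:7]1`. As drawn, from left to right, this step is an intramolecular Diels-Alder reaction.

C2 carries one hydrogen and a ketone carbonyl, and the other substituent on that carbonyl is the trifluoromethyl group. C7 and C5 each carry one hydrogen. C6 carries one hydrogen and a chain of three methylene groups. That chain ends at C4, which carries one hydrogen and is double-bonded to C9, a methylene end with two hydrogens. The left-hand molecule is an open-chain trifluoromethyl ketone. Its diene is the four-carbon stretch C2, C7, C5, C6, with a double bond between C2 and C7 and another between C5 and C6, and the terminal alkene of C4 and C9 sits at the far end of the same chain.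

The right-hand molecule is a bicyclic ketone. One ring is six-membered and runs through C2, C9, C4, C6, C5 and C7. The other is a five-membered carbocycle made of C4, C6 and the three methylene groups. Two bonds form: C6-C4, which is the bond shared by the two rings, and C2-C9. C7-C2, C6-C5 and C4-C9 each drop to a single bond, and C5-C7 rises to a double bond. C2, C4 and C6 are drawn as stereocentres on the product side, and C9 is now a ring methylene.

The energies are electronic, in the gas phase; one set of geometries, optimised at B3LYP-D3(BJ)/def2-SVP, serves both levels; a reaction energy is the difference between the reactant and the product, each at its lowest located minimum. From B3LYP-D3(BJ)/def2-SVP to B3LYP-D3(BJ)/def2-TZVP this step's reaction energy goes from -25.8 kcal/mol to -18.6 kcal/mol; that is a shift of +7.2 kcal/mol. In this class, with 360 steps counted, the shift has a median of +6.1 kcal/mol, eight of ten from +5.0 kcal/mol to +7.9 kcal/mol; among those counted, this step lies inside that span. As to a further step of the class, the reaction energy at B3LYP-D3(BJ)/def2-TZVP is estimated as the one at B3LYP-D3(BJ)/def2-SVP plus 6.1 kcal/mol, allowing 1.8 kcal/mol, that span's farthest reach from its median; what the margin covers is the shift's spread among the counted steps, not the error of either level. For this step the rule yields -25.8 kcal/mol plus 6.1 kcal/mol, that is -19.7 kcal/mol; at B3LYP-D3(BJ)/def2-TZVP the calculation gives -18.6 kcal/mol, 1.1 kcal/mol away, inside the margin. With the geometries unchanged, a better level, ωB97M-V/def2-TZVP, gives this step a reaction energy of -30.3 kcal/mol.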